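`CC(=O)N(C)[C:7]([CH2:9][CH2:4][CH:2]=[CH2:5])=[CH2:1]`

Note to self on the bond bookkeeping: C5-C1 forms and C4-C9 breaks. Those are the only two sigma changes. Around them, C7-C1 drops to a single bond and C9-C7 rises to a double bond on the side that carries the nitrogen. On the other side, C5-C2 drops to a single bond and C2-C4 rises to a double bond. The whole thing written out is `CC(=O)N(C)[C:7]([CH2:9][CH2:4][CH:2]=[CH2:5])=[CH2:1]>>CC(=O)N(C)[C:7](=[CH2:9])[CH2:1][CH2:5][CH:2]=[CH2:4]`.

Reading the structures: C7 bears the nitrogen of the methylated acetamide group, a methylene end C1, and the chain C9, C4, C2, C5. The product `C=CCCC(=C)N(C)C(C)=O` is the same molecule as the reactant `C=CCCC(=C)N(C)C(C)=O`, only with the labels permuted, so the step is degenerate as drawn. At the saddle point the reacting atoms C1, C7, C9, C4, C2 and C5 form a ring of six atoms, and its shape is a chair.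

The saddle point and the minima on both sides were optimised at B3LYP-D3(BJ)/def2-SVP in the gas phase. Every other level is a single point on those geometries.

Questions to keep open. How high is the barrier of this step? How much does the number depend on which level is quoted? What does the reaction energy come to for a step that returns the same molecule?

Convention before any energy: unless something else is named, an energy here is an electronic energy at B3LYP-D3(BJ)/def2-SVP in the gas phase, and a barrier is counted from the reactant at its lowest located minimum.

Shifts come ahead of the absolute values, starting with the change of basis set. In the calculation, going from B3LYP-D3(BJ)/def2-SVP to B3LYP-D3(BJ)/6-31G(d)//B3LYP-D3(BJ)/def2-SVP, in electronic energy in the gas phase, moves the barrier, counted from the reactant at its lowest located minimum, by 0.6 kcal/mol, which counts as about the same. Next comes the second functional with the geometry's own basis set: going from B3LYP-D3(BJ)/def2-SVP to PBE0-D3(BJ)/def2-SVP//B3LYP-D3(BJ)/def2-SVP, in electronic energy in the gas phase, raises the barrier, counted from the reactant at its lowest located minimum, by 1.6 kcal/mol. For the remaining level, going from B3LYP-D3(BJ)/def2-SVP to ωB97X-D/def2-TZVP//B3LYP-D3(BJ)/def2-SVP, in electronic energy in the gas phase, raises the barrier, counted from the reactant at its lowest located minimum, by 7.2 kcal/mol.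

Now the barriers themselves, in the same order of levels: the barrier in electronic energy above the reactant at its lowest located minimum in the gas phase, always with the saddle point and the minima on both sides as optimised at B3LYP-D3(BJ)/def2-SVP, comes to 33.5 kcal/mol at B3LYP-D3(BJ)/def2-SVP, 32.9 kcal/mol at B3LYP-D3(BJ)/6-31G(d), 35.0 kcal/mol at PBE0-D3(BJ)/def2-SVP and 40.7 kcal/mol at ωB97X-D/def2-TZVP.

Reaction energies get their own paragraph. The geometry's own level yields a reaction energy of 0.0 kcal/mol in electronic energy between the separate, relaxed molecules of the two sides at B3LYP-D3(BJ)/def2-SVP in the gas phase. With the other basis set I have a reaction energy of 0.0 kcal/mol in electronic energy between the separate, relaxed molecules of the two sides at B3LYP-D3(BJ)/6-31G(d)//B3LYP-D3(BJ)/def2-SVP in the gas phase. The single points with the second functional come out with a reaction energy of 0.0 kcal/mol in electronic energy between the separate, relaxed molecules of the two sides at PBE0-D3(BJ)/def2-SVP//B3LYP-D3(BJ)/def2-SVP in the gas phase. The remaining single points return a reaction energy of 0.0 kcal/mol in electronic energy between the separate, relaxed molecules of the two sides at ωB97X-D/def2-TZVP//B3LYP-D3(BJ)/def2-SVP in the gas phase.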